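The cyanomethyl member is drawn as `N#CC/[CH:6]=[CH:3]/[CH2:9][B:1](Cl)Cl>>N#CC[C@H:6]([CH:3]=[CH2:9])[B:1](Cl)Cl`, and the trimethylsilyl member as `C[Si](C)(C)/[CH:6]=[CH:3]/[CH2:9][B:1](Cl)Cl>>C[Si](C)(C)[C@H:6]([CH:3]=[CH2:9])[B:1](Cl)Cl`. Taken from left to right as drawn, each of the two reactions is a 1,3-borotropic shift of an allylboron compound.

Both reactions share one frame: a boron atom B1 bearing two chlorine atoms, and a chain of three carbons, C9, C3 and C6. On the left-hand side of each, B1 is bonded to C9, a methylene carbon at one end of the chain, and the double bond joins C3 and C6. On the right-hand side B1 is bonded to C6, at the other end of the chain. The new bond is B1-C6, and B1-C9 is gone. C9-C3 rises to a double bond, and C3-C6 drops to a single bond. C9 is then a terminal methylene. The one group changed from one member to the other is the substituent on C6. In the cyanomethyl member it is a cyanomethyl group, bonded to C6 through its methylene carbon, with the cyano group on that carbon. In the trimethylsilyl member it is a trimethylsilyl group, bonded to C6 through silicon. On both sides the group stands on C6, an atom whose bonds change: on the left-hand side a carbon of the double bond, on the right-hand side the carbon that also holds B1.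

Lower means more negative or less positive, and a lower member is named only where the two differ by more than 1.0 kcal/mol; both reaction energies are defined alike: the difference between the reactant and the product, each at its lowest located minimum, with the left-hand side subtracted; the reaction energies compared come from the single level B3LYP-D3(BJ)/def2-SVP, for the gas phase; neither kind of energy has structures of its own: structures and harmonic frequencies are those of B3LYP-D3(BJ)/def2-SVP; free energy is meant at 298.15 K, with each molecule as an ideal gas at 1 atm. The cyanomethyl member's reaction energy in electronic energy amounts to 1.7 kcal/mol, the trimethylsilyl member's to -5.6 kcal/mol; the two differ by 7.3 kcal/mol, with the trimethylsilyl member the lower. In free energy the cyanomethyl member shows a reaction energy of 2.8 kcal/mol, the trimethylsilyl member one of -3.7 kcal/mol: the trimethylsilyl member is lower in reaction energy by 6.5 kcal/mol. Run the trimethylsilyl member's reaction forwards and the cyanomethyl member's backwards, on paper: the energy of that exchange is the trimethylsilyl member's reaction energy less the cyanomethyl member's. On going from electronic energy to free energy the reaction energy of the cyanomethyl member shifts by +1.1 kcal/mol, the one of the trimethylsilyl member by +1.9 kcal/mol; that takes the difference from -7.3 kcal/mol to -6.5 kcal/mol: a change of 0.8 kcal/mol. Within the class (128 counted pairs from 93 reactions), 1.3 kcal/mol is the median size of a difference's change, 0.7 kcal/mol that of a reaction energy's shift; in eight pairs out of ten the change is 2.0 kcal/mol or less; 103 pairs can be ranked in electronic energy, and in free energy the ranking is unchanged in 96, reversed in none and lost, as too close, in 7; the pairs counted for the class include this pair. On a further pair from this class, take the difference in free energy to be its value in electronic energy: within 2.0 kcal/mol of that value eight times out of ten; in 96 of the 103 ranked pairs the lower member stays the same; in this class one reaction energy alone shifts no more than a difference changes: 0.7 kcal/mol against 1.3 kcal/mol in the median; the counts compare one setting with the other and give no verdict on the harmonic treatment. The rule, applied to this pair, misses by 0.8 kcal/mol, within the 2.0 kcal/mol allowed; the trimethylsilyl member stays the lower member, in electronic energy and in free energy.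

How often such an estimate holds was counted on some computed cases of the class; for further cases it may hold less often.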